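Bonds to make and break in `CC(C)(C)O[C:1](=[C:9](C)[CH3:8])[CH:2]=[O:5]>>CC(C)(C)O/[C:1]([C:9](C)=[CH2:8])=[CH:2]/[OH:5]`: H8-O5 forms and H8-C8 breaks. The step drawn here, read from left to right, is a [1,5] sigmatropic shift of hydrogen from a methyl group, cis to the carbonyl group, to the oxygen of an enone or enal, giving a dienol. The reactant is an enal, and its aldehyde carbon is C2, which carries one hydrogen and the carbonyl oxygen O5 and is joined to C1. C1 carries a tert-butoxy group through its ether oxygen and is doubly bonded to C9. C9 carries two methyl groups, and C8 is the one of them that gives up H8; in the reactant C8 holds three hydrogens, H8 among them. H8 passes from C8 to O5, and the chain of atoms between them rearranges its bonds: C8-C9 rises to a double bond, C9-C1 drops to a single bond, C1-C2 rises to a double bond and C2-O5 drops to a single bond. The product `[CH2:8]=[C:9](C)/[C:1](=[CH:2]\[OH:5])OC(C)(C)C` has a methylene end at C8, bearing two hydrogens, and a hydroxyl group on C2, with the former H8 now on O5. Gas phase, electronic energies, barriers from the reactant at its lowest located minimum; the geometries come from B3LYP-D3(BJ)/def2-SVP. This step's barrier is 27.8 kcal/mol at B3LYP/def2-SVP and 27.9 kcal/mol at B3LYP-D3(BJ)/def2-SVP: it moves by +0.1 kcal/mol. For that change the class's median is -0.3 kcal/mol over 225 steps computed alike; eight of ten lie between -0.6 kcal/mol and +0.2 kcal/mol; this step lies inside that span. At -0.3 kcal/mol the class's median move adds little, so the allowance matters most; what carries over to a next step computed alike is the barrier at B3LYP/def2-SVP plus the class's median, with an allowance of 0.5 kcal/mol, as an estimate of the barrier at B3LYP-D3(BJ)/def2-SVP: in eight of ten cases or more a counted step stayed within the allowance. With no median added, this step's two barriers, 27.8 kcal/mol and 27.9 kcal/mol, are 0.1 kcal/mol apart; once the median is added the distance is 0.4 kcal/mol (the sum: 27.5 kcal/mol): within the allowance; for this one step adding the median widens the miss. This step belongs to the 225 steps counted.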